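The forecaster could see the structures, the bonds that change, the level and the medium. It could see no energy, no length, no bond order and no charge from the calculation. The reaction before it was `[N-:1]=[N+:3]=[O:6].CC(=O)N[C:7](C)=[CH2:4]>>CC(=O)N[C@:7]1(C)[N:1]=[N:3][O:6][CH2:4]1`.

The step drawn here, read from left to right, is a 1,3-dipolar cycloaddition of nitrous oxide to an alkene.

Partner A is `[N-:1]=[N+:3]=[O:6]`, which bears N1, N3 and O6, and partner B is `[CH2:4]=[C:7](C)NC(C)=O`, which bears C4 and C7.

What do the drawings settle? The new bonds O6-C4 and N1-C7 form, and a ring of five atoms closes through N1, N3, O6, C4 and C7. O6-N3 drops to a single bond, and C4-C7 drops to a single bond. C4 is the bare methylene end of the alkene. C7 carries a methyl group and the nitrogen of the amide.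

How high should the barrier be? The forecaster reasoned that the central nitrogen N3 was strongly positive and the whole unit very stable. It thought that the unit would bend only reluctantly and would gain little from the new bonds until the ring was nearly closed.

The alkene should matter as well. The forecaster reasoned that the amide nitrogen pushed electron density onto C4 and left C7 as the carbon that tolerated positive charge. It argued that pairing N1 with C7 and O6 with C4 was a mismatch with weak polar help. The forecaster concluded that both points would push the barrier up.

How long should the two forming bonds be at the transition state? In the forecaster's view the lone pair on N1 would reach for the substituted carbon C7. That reach should draw N1-C7 in close, while O6-C4 should stay noticeably longer.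

Where on the path should the transition state stand? The forecaster judged that neither forming bond would be close to its final length. It reasoned that both would be substantially engaged. It expected a central transition state.

Now the calculation takes up these questions in turn. The path has a single stage.

How high is the climb? What follows is electronic energy at ωB97M-V/def2-TZVP on geometries from B3LYP-D3(BJ)/def2-SVP in the gas phase, with each barrier counted from the complex of the two partners, wherever nothing else is named. In the calculation, the barrier in electronic energy above the complex of the two partners in the gas phase, always with the saddle point and the minima on both sides as optimised at B3LYP-D3(BJ)/def2-SVP, comes to 32.3 kcal/mol at B3LYP-D3(BJ)/def2-SVP, 36.8 kcal/mol at M06-2X/6-311+G(d,p), 32.7 kcal/mol at PBE0-D3(BJ)/def2-SVP, 36.0 kcal/mol at ωB97X-D/6-311+G(d,p) and 36.6 kcal/mol at ωB97M-V/def2-TZVP. On the barrier, the blind forecast of 29.0 kcal/mol for the barrier in electronic energy above the complex of the two partners at ωB97M-V/def2-TZVP//B3LYP-D3(BJ)/def2-SVP in the gas phase came out 7.6 kcal/mol too low. Across the whole step the calculation gives a reaction energy of -6.0 kcal/mol between the minima at the two ends of the path, in electronic energy at ωB97M-V/def2-TZVP//B3LYP-D3(BJ)/def2-SVP in the gas phase.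

Which pair of frontier orbitals stands closer? Partner B brings the HOMO of partner B at -6.1 eV at B3LYP-D3(BJ)/def2-SVP, and partner A brings the LUMO of partner A at -0.5 eV at B3LYP-D3(BJ)/def2-SVP. For the two pairings, the gap from the HOMO of partner B to the LUMO of partner A at B3LYP-D3(BJ)/def2-SVP, 5.6 eV, is smaller than the gap from the HOMO of partner A to the LUMO of partner B at B3LYP-D3(BJ)/def2-SVP, 9.3 eV.

Which way does charge travel between the partners? The charges are IAO charges and the bond orders are of Wiberg's kind, in the IAO basis, at B3LYP-D3(BJ)/def2-SVP. On the computed path, partner B has given up 0.20 e of charge at the transition state, and partner A has taken up 0.20 e of charge at the transition state.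

What are the distances at the saddle point? As a yardstick, the closed ring carries O6-C4 at 1.43 Å at the product end of the path and N1-C7 at 1.50 Å. The optimised saddle point has N1-C7 at 2.07 Å at the transition state. Concerning the nitrogen-carbon distance, the forecast of 2.05 Å for N1-C7 came out 0.02 Å too short, which counts as a hit. The same structure has O6-C4 at 2.00 Å. The forecast of 2.35 Å for O6-C4 came out 0.35 Å too long.

Where, then, does the saddle point stand on the path? The two forming bonds show O6-C4 with a bond order of 0.39 and N1-C7 with a bond order of 0.39. Among the bonds drawn in the partners, the computed structure has O6-N3 with a bond order of 1.37, C4-C7 with a bond order of 1.40 and N1-N3 with a bond order of 2.08. O6-C4 has made 42% of its change in bond order, and N1-C7 has made 43% of its change in bond order. On average the two forming bonds stand at 42% of their change in bond order, with a synchronicity of 0.99 at the transition state. The blind forecast that the transition state would be central holds: the transition state is central.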